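What could the forecaster see? The structures and the two bonds marked as changing: `C(n1sc([c:3]([Cl:9])c1=O)Cl)CC(=O)OC.c1ccc[c:2]([O-:1])c1>>c1ccc[c:2]([O:1][c:3]2c(sn(c2=O)CCC(=O)OC)Cl)c1.[Cl-:9]`. In the drawing, O1 of the phenoxide forms a bond to C3 of the substrate, and C3-Cl9 breaks. The drawing shows an attack of an anionic nucleophile at an aromatic carbon that bears a halogen. The forecaster knew the level and the medium as well. Every energy and every length of the calculation lay hidden from it.

So what can be argued from the drawing alone? The first question is what the phenoxide can offer. The forecaster judged it a delocalised and moderately weak nucleophile. In the gas phase it would have to give up charge delocalisation in its own ring. Against that, chloride should be a good leaving group, and the substrate should be strongly electrophilic. Entropy should cost little, with the partners associated from the beginning. The forecaster judged the barrier from that balance.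

Next comes the question of what the highest point should look like. Addition at C3 would place the negative charge on the neighbouring carbon that bears sulfur and the other chlorine. The forecaster thought an adduct would be shallow or absent. It pictured a single, nearly concerted passage or a very short-lived adduct. The highest point should lie close to the addition, with chloride loss under way. The forecaster pictured a somewhat early but coupled event, with C3 partly tetrahedral. C3-O1 should be clearly longer than in the product, and C3-Cl9 should be stretched beyond its length in the reactant.

Which of these has to be tested first? The height of the step. The source of both energies and geometries is OrbMol v2, a neural network potential. Values are gas-phase free energy (1 atm, 298 K, low modes treated after Grimme), counted from the complex of the two partners. The computation returns a barrier of 26.0 kcal/mol; the blind forecast of 16.0 kcal/mol for the barrier lay 10.0 kcal/mol too low. The barrier starts from one conformer and arrangement of the partners, and a lower one may exist.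

What can be said of the bonds at the saddle point? GFN2-xTB gave the Wiberg bond orders and the charges. The transition state has a bond order of 0.61 for C3-O1 in the transition state and a bond order of 0.84 for C3-Cl9. On the phenoxide side stands a bond order of 1.14 for C2-O1. Has charge moved between the partners? The phenoxide has given up electron density at the transition state, and the substrate has taken up electron density at the saddle point.

Now the lengths, each of which needs a yardstick. For the new bond the product gives one, with C3-O1 at 1.37 Å at the product end. The saddle point has C3-O1 at 1.66 Å at the saddle point, and the forecast of 1.85 Å for C3-O1 was 0.19 Å too long. For the bond to chlorine, the reactant has a C3-Cl9 distance of 1.71 Å at the path's reactant end, and the transition state has a C3-Cl9 length of 1.83 Å at the transition state. The forecast of 2.00 Å for C3-Cl9 came out 0.17 Å too long. The potential aims to copy ωB97M-V in def2-TZVPD. The energy of the saddle point was lowered by three tenths of a kcal/mol, to match DFT on steps of this kind.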